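Look at the two structures with me, the way somebody without a computer had to. The forecaster thought at once of a cycloaddition in which a three-atom unit would add across a carbon-carbon double bond. To keep the names straight: partner A is `[CH2-:2]/[N+:9](C)=[CH:4]/C#N`, which bears C2, C4 and N9, and partner B is `[CH2:1]=[CH:8]C(C)(C)C`, which bears C1 and C8. On paper C2 is the methylene end with the formal negative charge, N9 carries the formal positive charge and a methyl group, and C4 bears the cyano group. In the other molecule C1 is the terminal methylene and C8 bears the tert-butyl group. The bonds C4-C1 and C2-C8 form, and a five-membered ring with one nitrogen results.

How would the two new bonds look at the saddle point? The forecaster reasoned that C2 should be the end with the greater electron density and the greater nucleophilic character. It reasoned that the large group on C8 would nevertheless keep the C2-C8 contact long. The forecaster pictured C4 as short of electrons, and it thought that C1 would be the open and richer end of the alkene. The C4-C1 contact was therefore expected to develop further and to be the shorter of the two.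

And the climb? The forecaster argued that an alkene lacking any acceptor group would be a mediocre electronic partner for the ylide, and it expected the tert-butyl group to add to the cost. It thought that counting from the bound complex would raise the figure further. From the distances it had in mind, the forecaster judged that the transition state should lie in the middle of the path.

Now to the calculation, beginning with geometry. The optimised saddle point, of exo shape, has a C4-C1 distance of 2.43 Å at the transition state. On this distance, the forecast of 2.20 Å for C4-C1 is 0.23 Å shorter than the calculated value. What about the other contact? There the structure has a C2-C8 distance of 2.38 Å. The forecast of 2.40 Å for C2-C8 is 0.02 Å longer than the calculated value and counts as a hit. The vibration that carries the system over the top appears as a single imaginary frequency of 319i cm-1, and within it C2-C8 makes up 58% of the stretching of the two forming bonds in the imaginary mode.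

How far have the bonds come at that point? You need a convention for this: the bond orders are of Wiberg's kind, in the IAO basis and the charges are IAO charges, at B3LYP-D3(BJ)/def2-SVP. With it, C4-C1 has covered 27% of the way to its product bond order at the transition state, and C2-C8 has covered 30% of the way to its product bond order. For the pair, the two forming bonds have made 28% of their change in bond order on average. As to where the saddle point lies on the path, the blind forecast that the transition state would be central does not hold: the saddle point is early.

You may also ask which orbital pairing is available to the two molecules. Here the gap from the HOMO of partner A to the LUMO of partner B at B3LYP-D3(BJ)/def2-SVP, 5.7 eV, and the gap from the HOMO of partner B to the LUMO of partner A at B3LYP-D3(BJ)/def2-SVP, 5.6 eV, are about the same.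

That leaves the height of the climb, and before any energy you need to know the terms: what follows is electronic energy at ωB97X-D/def2-TZVP on geometries from B3LYP-D3(BJ)/def2-SVP in the gas phase wherever nothing else is named, with each barrier counted from the complex of the two partners. The ring closure ends at a reaction energy in electronic energy between the minima at the two ends of the path at ωB97X-D/def2-TZVP//B3LYP-D3(BJ)/def2-SVP in the gas phase that comes to -52.9 kcal/mol. Does the choice of functional matter for the climb? One alternative yields a barrier in electronic energy above the complex of the two partners at PBE0-D3(BJ)/def2-TZVP//B3LYP-D3(BJ)/def2-SVP in the gas phase that comes to 7.5 kcal/mol. Another yields a barrier in electronic energy above the complex of the two partners at ωB97M-V/def2-TZVP//B3LYP-D3(BJ)/def2-SVP in the gas phase that comes to 9.3 kcal/mol. The reference treatment arrives at a barrier in electronic energy above the complex of the two partners at ωB97X-D/def2-TZVP//B3LYP-D3(BJ)/def2-SVP in the gas phase that comes to 10.8 kcal/mol. Against that value, the blind forecast of 18.0 kcal/mol for the barrier in electronic energy above the complex of the two partners at ωB97X-D/def2-TZVP//B3LYP-D3(BJ)/def2-SVP in the gas phase lies 7.2 kcal/mol over the calculated value.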